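The bonds to be made and the double bonds to be given up stand in the drawing, `CC(=O)[N-:2][N+:5](C)=[CH2:6].O=C[CH:7]=[CH2:1]>>CC(=O)[N:2]1[N:5](C)[CH2:6][CH2:1][C@H:7]1C=O`: C6-C1 forms, N2-C7 forms, and C6-N5 and C1-C7 each drop to a single bond. No pair of atoms comes apart in this step.

Start with the left-hand molecule, `[CH2:6]=[N+:5](C)[N-:2]C(C)=O`. An acetyl group stands on N2, which bears a formal negative charge. N2 is joined to N5, which bears a methyl group and a formal positive charge, and N5 is joined by a double bond to the methylene end C6. That gives a row of three atoms, N2, N5 and C6, with a formal charge on two of them, and the new bonds go on at the two ends of the row, N2 and C6.

The right-hand molecule, `[CH2:1]=[CH:7]C=O`, brings a carbon-carbon double bond between C7 and C1. C7 carries the aldehyde group and one hydrogen; C1 is a methylene end with two hydrogens. The pairing can be read from the labels: methylene end meets methylene end at C6 and C1, and N2 meets C7, the carbon with the aldehyde group.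

Those two new links close the row of three onto the pair of carbons, so the product, `CC(=O)[N:2]1[C@H:7](C=O)[CH2:1][CH2:6][N:5]1C`, holds a five-membered ring of N2, N5, C6, C1 and C7. Two nitrogens sit side by side in that ring, next to three carbons. The acetyl group stays on N2, the methyl group on N5 and the aldehyde group on C7, outside the ring, with its carbon-oxygen double bond as drawn on both sides. Neither formal charge remains in the product as drawn, and C7 is now a stereocentre.

The transition state between the two sides is endo, with the aldehyde's carbonyl group s-cis to the C1-C7 double bond. How high does that saddle point stand?

No structure was relaxed in a solvent: each number there rests on single points at the gas-phase geometries and is set against the gas phase; energies are electronic, at B3LYP-D3(BJ)/def2-SVP, the barrier counted from the complex of the two partners; 0.5 kcal/mol or less counts as about the same. The calculation gives a barrier of 4.7 kcal/mol in the gas phase. The conductor-like model raises the barrier by 0.6 kcal/mol in acetonitrile and raises it by 0.3 kcal/mol in toluene: the second counts as about the same as in the gas phase. SMD raises the barrier by 0.4 kcal/mol in acetonitrile and raises it by 0.1 kcal/mol in toluene: both count as about the same as in the gas phase. For each solvent the two continuum models, the conductor-like one and SMD, give barriers within 0.5 kcal/mol of each other. By charge is meant the IAO charge. The labelled atoms are N2, N5 and C6 of the left-hand molecule and C7 and C1 of the right-hand one: C6-C1 and N2-C7 form, and C6-N5 and C1-C7 each drop to a single bond. Signs aside, the labelled atoms bear 0.15 e less charge at the transition state than at the reactant end of the path. Of every 100 steps computed alike whose labelled atoms bear over 0.10 e less charge, signs aside, at the transition state, acetonitrile in the conductor-like model lowers the barrier in 31, leaves it about the same in 36 and raises it in 33: this step is one of the 33 with the higher barrier; in SMD acetonitrile leaves this step's barrier about the same.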